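Start with what sits on and next to the reacting atoms in the drawing: `C[C@@H:5]1[O:3][CH:1]=[C:9]1c1ncco1>>C/[CH:5]=[C:9](/c1ncco1)[CH:1]=[O:3]`. The step drawn here, read from left to right, is a four-electron ring opening of a 2H-oxete.

The reactant is a four-membered ring of one oxygen and three carbons, running C1, O3, C5, C9 and back to C1. C5 is the one saturated ring carbon and a drawn stereocentre: it carries a methyl group and a hydrogen, and its two ring bonds go to O3 and C9. O3 has just its two ring neighbours, C1 and C5. C1 carries a single hydrogen outside the ring. C9 carries no hydrogen; its bond outside the ring goes to an oxazole, attached through the oxazole carbon that lies between the nitrogen and the oxygen of that ring. The double bond of the four-membered ring joins C1 and C9, so the oxazole sits directly on one end of it, and the methyl group sits on C5, the ring neighbour of C9.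

O3-C5 breaks, and this is the one bond that breaks in the step. O3-C1 rises to a double bond. C9-C5 rises to a double bond. C1-C9 drops to a single bond. The methyl group and the oxazole take no part in these changes as drawn.

The product is an open chain. C1 now bears O3 as an aldehyde group, and C5 and C9 are the two ends of a new carbon-carbon double bond, with the stereocentre gone. That double bond is drawn with the methyl group on the same side as C1, across from the oxazole.

B3LYP-D3(BJ)/def2-SVP for energies, geometries and harmonic frequencies alike, an ideal gas at 298.15 K and 1 atm; in this class one molecule passes through the saddle point, and barriers count from the reactant at its lowest located minimum. Added here are the changes in zero-point energy and thermal enthalpy and the entropy term, which is minus the temperature times the change in entropy. A correction of -1.9 kcal/mol leads from 28.2 kcal/mol in electronic energy to 26.3 kcal/mol in free energy. One molecule keeps its translation and nearly all its rotation: the entropy term alone comes to -0.1 kcal/mol. 212 reactions of the class are counted: their median correction is -1.9 kcal/mol, and four of five run from -2.6 kcal/mol to -1.0 kcal/mol; here it lies inside that range. Taking 1.9 kcal/mol off the electronic barrier of each of these reactions gave the one in free energy to within 0.9 kcal/mol in at least four cases in five: the margin to keep. 28.2 kcal/mol less 1.9 kcal/mol leaves 26.3 kcal/mol; computed: 26.3 kcal/mol; the gap, 0.0 kcal/mol, lies inside the margin.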